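`C[CH:8]([CH:7]=O)/[C:9](N)=[CH:4]\N`

Two bonds have to be dealt with: C7-C4 forms and C8-C7 breaks. That is what the drawn structures of `C[CH:8]([CH:7]=O)/[C:9](N)=[CH:4]\N>>C/[CH:8]=[C:9](/N)[CH:4](N)[CH:7]=O` demand. In the reactant `C[CH:8]([CH:7]=O)/[C:9](N)=[CH:4]\N` the formyl carbon C7 is attached to C8, which also carries a methyl group and is joined to C9. In the product `C/[CH:8]=[C:9](/N)[CH:4](N)[CH:7]=O` the same formyl group stands on C4. Along the way C8-C9 rises to a double bond, and C9-C4 drops to a single bond. The formyl group thus moves from one end of a chain of three carbons to the other end. At the saddle point the reacting atoms C7, C8, C9 and C4 form a ring of four atoms.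

What has to be known before any number is worth reading? The convention comes before everything else: the level is B3LYP-D3(BJ)/def2-SVP in the gas phase and the energies are given in electronic energy, unless something else is named; a barrier is counted from the minimum at the reactant end of the path. The saddle point and the minima on both sides were optimised there, and every other level is a single point on those structures.

How high is the barrier, and how does the number depend on the level that is named with it? Which part of it belongs to the dispersion term? On that point, at B3LYP-D3(BJ)/def2-SVP, in electronic energy, the D3(BJ) dispersion term moves the barrier, counted from the minimum at the reactant end of the path, by 0.4 kcal/mol, which counts as about the same. What does a change of level do on the same structures? For one of the two remaining levels, in electronic energy in the gas phase, the change from B3LYP-D3(BJ)/def2-SVP to M06-2X/def2-TZVP//B3LYP-D3(BJ)/def2-SVP moves the barrier, counted from the minimum at the reactant end of the path, by 0.2 kcal/mol, which counts as about the same. For the other one, in electronic energy in the gas phase, the change from B3LYP-D3(BJ)/def2-SVP to ωB97M-V/def2-TZVP//B3LYP-D3(BJ)/def2-SVP raises the barrier, counted from the minimum at the reactant end of the path, by 1.2 kcal/mol.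

With the shifts told, what are the barriers themselves? For this formyl shift, the barrier in electronic energy above the minimum at the reactant end of the path in the gas phase, always with the saddle point and the minima on both sides as optimised at B3LYP-D3(BJ)/def2-SVP, comes to 44.7 kcal/mol at B3LYP-D3(BJ)/def2-SVP, 44.4 kcal/mol at B3LYP/def2-SVP, 44.5 kcal/mol at M06-2X/def2-TZVP and 46.0 kcal/mol at ωB97M-V/def2-TZVP.

One question remains: where does the product minimum lie with respect to the reactant minimum? At the geometry's own level the calculation gives a 0.1 kcal/mol reaction energy in electronic energy between the minima at the two ends of the path at B3LYP-D3(BJ)/def2-SVP in the gas phase. With the dispersion term left out there is a 0.1 kcal/mol reaction energy in electronic energy between the minima at the two ends of the path at B3LYP/def2-SVP//B3LYP-D3(BJ)/def2-SVP in the gas phase. Next stands a 0.8 kcal/mol reaction energy in electronic energy between the minima at the two ends of the path at M06-2X/def2-TZVP//B3LYP-D3(BJ)/def2-SVP in the gas phase. The series ends with a 1.0 kcal/mol reaction energy in electronic energy between the minima at the two ends of the path at ωB97M-V/def2-TZVP//B3LYP-D3(BJ)/def2-SVP in the gas phase.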